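Faced with `N#Cc1cccc(N2[CH2:5][CH:7]=[CH:3][CH2:6]2)c1>>N#Cc1cccc(-n2[cH:5][cH:7][cH:3][cH:6]2)c1.[H][H]`, the forecaster thought at once of a concerted departure of both hydrogens from the ring. As drawn, from left to right, this step is a loss of dihydrogen from a five-membered ring (a 1,4-elimination across the ring).

The ring of the reactant holds five atoms: the nitrogen, C5, C7, C3 and C6. C5 and C6 are the two saturated carbons, each joined to the nitrogen, and they carry H5 and H6. C7 and C3 are joined by the drawn double bond. The nitrogen also bears a phenyl ring with a cyano group in the meta position. In the product the five-membered ring is drawn aromatic, and the two hydrogens leave as a separate molecule of dihydrogen. H5-C5 breaks, C6-H6 breaks and H5-H6 forms.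

The forecaster reasoned that the two carbon-hydrogen bonds and the ring double bond should act as one cyclic electron shift. It argued that a hydrogen pair could leave this way as an allowed process, but it also argued that the process should carry a heavy intrinsic cost. Two strong carbon-hydrogen bonds would have to stretch before the bond between the hydrogens could repay the energy spent. The nitrogen lone pair should help by feeding electron density into the forming ring system, and the pull of the new aromatic ring should ease the climb as well. The forecaster expected a tight transition state that should gain little from entropy until the dihydrogen departs, and it concluded on a single figure for the barrier.

The forecaster reasoned that the near symmetry of the ring should make the two carbons behave alike. Both carbon-hydrogen bonds should stretch to the same length, and the two hydrogens should by then stand close enough for a bond in the making. It guessed one length for H5-C5 and one for H5-H6. The forecaster judged that the gain from forming the ring, balanced against the cost of stretching, should place the transition state midway between reactant and products.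

The calculation now takes over, beginning with the energetics of the whole step. Unless the sentence names something else, read every energy as free energy (harmonic, 1 atm) at ωB97X-D/def2-TZVP on geometries from B3LYP-D3(BJ)/def2-SVP in the gas phase and every barrier as measured from the reactant at its lowest located minimum. For the step as a whole, the calculation arrives at a reaction energy of -0.8 kcal/mol at ωB97X-D/def2-TZVP//B3LYP-D3(BJ)/def2-SVP in the gas phase, in free energy (harmonic, 1 atm), between the separate, relaxed molecules of the two sides. The surrounding medium is the next question on the way to the height of the climb. The barrier, counted from the reactant at its lowest located minimum, moves by 0.2 kcal/mol on the way from the gas phase into the SMD (solvation model based on density) continuum model of acetonitrile, at B3LYP-D3(BJ)/def2-SVP, in electronic energy: the two values count as about the same. The barrier, counted from the reactant at its lowest located minimum, moves by 0.3 kcal/mol on the way from the gas phase into the SMD (solvation model based on density) continuum model of toluene, at B3LYP-D3(BJ)/def2-SVP, in electronic energy: the two values count as about the same. Now the height itself. On the geometries optimised at B3LYP-D3(BJ)/def2-SVP, the saddle point's and those of the minima on both sides, the barrier in free energy (harmonic, 1 atm) above the reactant at its lowest located minimum in the gas phase comes to 51.0 kcal/mol at B3LYP-D3(BJ)/def2-SVP, 53.4 kcal/mol at M06-2X/6-311+G(d,p), 53.5 kcal/mol at M06-2X/def2-TZVP, 49.9 kcal/mol at PBE0-D3(BJ)/def2-TZVP and 54.1 kcal/mol at ωB97X-D/def2-TZVP. The blind forecast of 42.0 kcal/mol for the barrier in free energy (harmonic, 1 atm) above the reactant at its lowest located minimum at ωB97X-D/def2-TZVP//B3LYP-D3(BJ)/def2-SVP in the gas phase proved 12.1 kcal/mol too low.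

Next comes the saddle point. It carries a single imaginary frequency of 1677i cm-1. The motion in that mode is shared among the changing bonds. Of the stretching of the three forming and breaking bonds in the imaginary mode, H5-H6 makes up 57%. For the two bonds to carbon, of the stretching of the three forming and breaking bonds in the imaginary mode, H5-C5 makes up 21%, and of the stretching of the three forming and breaking bonds in the imaginary mode, C6-H6 makes up 22%.

Each breaking bond starts from its length in the reactant, with H5-C5 at 1.11 Å at the reactant end of the path and C6-H6 at 1.11 Å. On the C5 side the optimised structure has H5-C5 at 1.50 Å at the transition state. The forecast of 1.45 Å for H5-C5 proved 0.05 Å too short, which counts as a hit. On the C6 side the structure has C6-H6 at 1.50 Å, and H5-C5 at the transition state, 1.50 Å, and C6-H6, 1.50 Å, are about the same. Between the two hydrogens lies H5-H6 at 1.11 Å at the transition state. On this distance: the forecast of 1.05 Å for H5-H6 proved 0.06 Å too short, which counts as a hit. The departing dihydrogen ends with H5-H6 at 0.76 Å at the product end of the path.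

By bond order is meant the Wiberg bond order in the IAO basis, by charge the IAO charge, at B3LYP-D3(BJ)/def2-SVP. For the bonds drawn as forming or breaking, the structure shows an H5-H6 bond order of 0.40 at the transition state, an H5-C5 bond order of 0.48 and a C6-H6 bond order of 0.49. The bond order of H5-C5 at the transition state, 0.48, and that of C6-H6, 0.49, are about the same. In the carbon framework of the ring the structure shows a C5-C7 bond order of 1.22 at the transition state, a C3-C6 bond order of 1.22 and a C7-C3 bond order of 1.66.

The charges of the four reacting atoms come next. On H5 the path runs from a charge of 0.13 e on H5 at the reactant end of the path to a charge of -0.01 e on H5 at the transition state. On H6 it runs from a charge of 0.13 e on H6 at the reactant end of the path to a charge of -0.01 e on H6 at the transition state. On C5 it runs from a charge of -0.14 e on C5 at the reactant end of the path to a charge of -0.09 e on C5 at the transition state. On C6 it runs from a charge of -0.14 e on C6 at the reactant end of the path to a charge of -0.08 e on C6 at the transition state.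

The remaining question is how far each bond has come. H5-H6 stands at 40% of its change in bond order. H5-C5 stands at 48% of its change in bond order, and C6-H6 stands at 47% of its change in bond order. At the transition state, H5-C5 and C6-H6 are about equally far along. Along the path H5-C5 and C6-H6 change together, and along the path H5-C5 and H5-H6 change together. Along the path the bonds change in one stage. The three forming and breaking bonds have made 45% of their change in bond order on average at the transition state. The blind forecast that the transition state would be central holds: the transition state is central.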